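Question: how does `COC(C)(C)[C@H](O)C#N` rearrange to `CO[C@H](O)C(C)(C)C#N`, what does the transition state look like, and how high is the barrier?

The forecaster thought at once of a swap of two groups between neighbouring carbons. In the labelled reaction `C[O:6][C:5](C)(C)[C@H:2](O)[C:4]#N>>C[O:6][C@H:2](O)[C:5](C)(C)[C:4]#N`, C2 carries the hydroxyl group and the cyano carbon C4, and C5 carries two methyl groups and the methoxy oxygen O6. C2-C4 breaks and C5-C4 forms. C5-O6 breaks and C2-O6 forms. The reacting atoms C2, C4, C5 and O6 make up a ring of four atoms at the transition state.

The forecaster pictured both migrating groups bridging the two carbons, with the cyano carbon on one side and the methoxy oxygen on the other. The forecaster reasoned that two strong single bonds would be partly broken and only partly repaid by the bridging contacts. It reasoned that the cyano carbon could bridge by taking up electron density in its pi system, and that the oxygen could bridge in an oxonium-like way. The barrier was therefore expected to be high for a reaction without catalyst, yet kept in bounds by the two bridges. The forecaster judged the gains and losses between the two sides to balance, so it expected a step near thermoneutral. From that it inferred that the transition state should be central. For C5-C4 the forecaster expected the stretched contact of a bridging cyano carbon. For C5-O6 it expected the length of an oxygen shared between two carbons.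

Now the calculation, starting with the geometry of the cyano shift. The cyano carbon starts with C2-C4 at 1.48 Å at the reactant end of the path. The optimised saddle point has C2-C4 at 2.40 Å at the transition state and C5-C4 at 2.42 Å. On this contact, the forecast of 2.10 Å for C5-C4 was 0.32 Å too short. The new bond ends with C5-C4 at 1.48 Å at the product end of the path.

The methoxy oxygen comes next. It starts with C5-O6 at 1.42 Å at the reactant end of the path, and the saddle point has C5-O6 at 1.87 Å at the transition state. The forecast of 1.95 Å for C5-O6 was 0.08 Å too long, which counts as a hit. Its other contact there is C2-O6 at 1.81 Å, on the way to C2-O6 at 1.40 Å at the product end of the path. The structure has a single imaginary frequency of 710i cm-1, and the path runs in one stage.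

How far has each bond come? A convention is needed here: by bond order is meant the Wiberg bond order in the IAO basis, by charge the IAO charge, at B3LYP-D3(BJ)/def2-SVP. For the cyano group, C2-C4 has made 85% of its change in bond order at the transition state, while C5-C4 has made 16% of its change in bond order. For the oxygen, C5-O6 has made 56% of its change in bond order, and C2-O6 has made 44% of its change in bond order. In sequence, along the path C5-C4 lags behind C2-C4. The cyano carbon goes from a charge of 0.10 e on C4 at the reactant end of the path to a charge of -0.34 e on C4 at the transition state. C2 goes from a charge of 0.06 e on C2 at the reactant end of the path to a charge of 0.28 e on C2 at the transition state. Over the four-membered array, on average the four forming and breaking bonds stand at 50% of their change in bond order. As to where the saddle point lies on the path, the blind forecast that the transition state would be central holds: the transition state is central.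

The energies remain, and for them energies are given in electronic energy at ωB97M-V/def2-TZVP//B3LYP-D3(BJ)/def2-SVP in the gas phase, unless something else is named, and a barrier is counted from the minimum at the reactant end of the path. The two ends of the path are separated by a -6.2 kcal/mol reaction energy in electronic energy between the minima at the two ends of the path at ωB97M-V/def2-TZVP//B3LYP-D3(BJ)/def2-SVP in the gas phase. At this level the step is more downhill than the near-thermoneutral one that the forecaster expected. Two other functionals are available for the climb: one gives a barrier in electronic energy above the minimum at the reactant end of the path at B3LYP-D3(BJ)/def2-SVP in the gas phase that comes to 80.6 kcal/mol. The other gives a barrier in electronic energy above the minimum at the reactant end of the path at M06-2X/def2-TZVP//B3LYP-D3(BJ)/def2-SVP in the gas phase that comes to 85.5 kcal/mol. The reference method yields a barrier in electronic energy above the minimum at the reactant end of the path at ωB97M-V/def2-TZVP//B3LYP-D3(BJ)/def2-SVP in the gas phase that comes to 81.7 kcal/mol. Against this value, the blind forecast of 58.0 kcal/mol for the barrier in electronic energy above the minimum at the reactant end of the path at ωB97M-V/def2-TZVP//B3LYP-D3(BJ)/def2-SVP in the gas phase was 23.7 kcal/mol too low.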